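Start with what sits on the reacting atoms in this step as drawn: `[CH2:1]=[S+:2][O-:7].[CH:9]#[CH:5]>>[CH2:1]1[S:2][O:7][CH:5]=[CH:9]1`. As drawn, from left to right, this step is a 1,3-dipolar cycloaddition of a sulfine (a thiocarbonyl oxide) to an alkyne. What does C1 carry? Two hydrogens and its double bond to S2, so C1 is a methylene end. And S2? Besides C1, it carries the oxygen O7 on a single bond, and no further group. You can read a formal positive charge on S2 and a formal negative charge on O7, so the sulfine is neutral overall. Now turn to the other molecule. C9 and C5 are joined by a triple bond, and each of them carries one hydrogen. You are looking at the parent alkyne, with no substituent at either end.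

Which bonds have to change? Two bonds form. C1-C9 joins the methylene carbon to one alkyne carbon, and O7-C5 joins the oxygen to the other alkyne carbon. C1-S2 drops to a single bond, and C9-C5 drops from a triple to a double bond.

What is new in the product, `[CH:9]1=[CH:5][O:7][S:2][CH2:1]1`? You now have a five-membered ring made of C1, S2, O7, C5 and C9. C1 bears its two hydrogens and is bonded to S2 and C9. S2 and O7 now bear no formal charge, and C5 and C9 each keep one hydrogen on their carbon-carbon double bond.

Electronic energies in the gas phase, barriers from the separated molecules; both levels on geometries from B3LYP-D3(BJ)/def2-SVP. This step's barrier is 16.4 kcal/mol at B3LYP/def2-SVP and 11.9 kcal/mol at B3LYP-D3(BJ)/def2-SVP: it moves by -4.5 kcal/mol. In its class, 511 steps computed alike, the same change comes to -8.9 kcal/mol in the median and to between -10.6 kcal/mol and -6.8 kcal/mol in eight of ten: this step lies over the upper end of that span. For a next step of this class computed alike: add the class's median to the barrier at B3LYP/def2-SVP and allow for 2.1 kcal/mol: so near the sum came to the barrier at B3LYP-D3(BJ)/def2-SVP in eight of ten or more of these steps. Tried on this step: 7.5 kcal/mol expected, 11.9 kcal/mol found at B3LYP-D3(BJ)/def2-SVP: off by 4.4 kcal/mol, outside the allowance. A basis as small as def2-SVP describes oxidised sulfur poorly. This step's barrier is better taken from ωB97M-V/def2-TZVP, which on the same geometries gives 21.7 kcal/mol.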